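I start from the bonds in `C[c:7]1nc[cH:3][n:8][n:2]1.C1CC1[C:5]#[CH:4]>>C[c:7]1nc[cH:3][c:5](C2CC2)[cH:4]1.[N:8]#[N:2]`. C7-C4 forms. C3-C5 forms. C7-N2 breaks. N8-C3 breaks. C7 and C3 are three bonds apart around the ring on the left, in either direction. C4 and C5 are the two alkyne carbons, and on the right they are neighbours in a ring. Cutting C7-N2 and N8-C3 takes N2 and N8 out of the ring as a pair, and the pair leaves as dinitrogen. The other ring nitrogen stays, so the ring on the right has one nitrogen among its six atoms. The methyl group stays on C7. The cyclopropyl group stays on C5.

As drawn, from left to right, this step is a Diels-Alder reaction of a triazine or pyridazine with an alkyne in which dinitrogen leaves in the same kinetic step. From the saddle point the path followed at this level leads down to the aromatic ring and dinitrogen and passes the bicyclic adduct's geometry without stopping at a minimum.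

I have one saddle point to deal with. How high does it stand? Does that height change when I change the kind of energy? Where does the step end? I take these in turn.

I fix my terms now: unless the sentence names something else, read every energy as electronic energy at ωB97M-V/def2-TZVP on geometries from B3LYP-D3(BJ)/def2-SVP in the gas phase and every barrier as measured from the complex of the two partners. I begin with the bare electronic energy. The calculation gives a barrier that comes to 28.4 kcal/mol above the complex of the two partners, in electronic energy at ωB97M-V/def2-TZVP//B3LYP-D3(BJ)/def2-SVP in the gas phase.

What does the zero-point term do to that? I add it next. That makes a barrier that comes to 28.8 kcal/mol above the complex of the two partners, in electronic energy with zero-point energy at ωB97M-V/def2-TZVP//B3LYP-D3(BJ)/def2-SVP in the gas phase.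

Thermal terms come next, and they take me to the enthalpy. I write down a barrier that comes to 27.4 kcal/mol above the complex of the two partners, in enthalpy at ωB97M-V/def2-TZVP//B3LYP-D3(BJ)/def2-SVP in the gas phase.

Free energy is my next stop, and I begin with plain harmonic modes. I now have a barrier that comes to 32.4 kcal/mol above the complex of the two partners, in free energy (harmonic, 1 atm) at ωB97M-V/def2-TZVP//B3LYP-D3(BJ)/def2-SVP in the gas phase.

The low modes can get their own treatment. The saddle point then carries a barrier that comes to 30.9 kcal/mol above the complex of the two partners, in free energy (low modes after Grimme, 1 atm) at ωB97M-V/def2-TZVP//B3LYP-D3(BJ)/def2-SVP in the gas phase.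

One setting remains, and that is the standard state. The standard state of a free energy for dissolved species is the fixed reference concentration at which each species is counted, in place of a fixed reference pressure. I switch to that reference and go back to the harmonic modes. Here I note a barrier that comes to 32.4 kcal/mol above the complex of the two partners, in free energy (harmonic, 1 M) at ωB97M-V/def2-TZVP//B3LYP-D3(BJ)/def2-SVP in the gas phase. I keep the reference and return to the separate treatment of low modes. Here I note a barrier that comes to 30.9 kcal/mol above the complex of the two partners, in free energy (low modes after Grimme, 1 M) at ωB97M-V/def2-TZVP//B3LYP-D3(BJ)/def2-SVP in the gas phase.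

That leaves my last question, the far end of the path, with the new ring and dinitrogen.

The step has a reaction energy that comes to -97.0 kcal/mol between the minima at the two ends of the path, in electronic energy at ωB97M-V/def2-TZVP//B3LYP-D3(BJ)/def2-SVP in the gas phase. The path has a reaction energy that comes to -93.8 kcal/mol between the minima at the two ends of the path, in electronic energy at B3LYP-D3(BJ)/def2-SVP in the gas phase.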